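In `[H]/[N:7]=[CH:2]/[C:1](C)=[C:4]=[O:6]>>C[C@@:1]12[C:4](=[O:6])[C@@H:2]1[NH:7]2`, a methyl group sits on C1, which is doubly bonded to C4, and C4 is doubly bonded to O6, a ketene unit; the third bond of C1 goes to C2, which bears one hydrogen and is doubly bonded to N7, and N7 bears one hydrogen. A carbon-carbon bond forms, a carbon-nitrogen bond forms, a carbon-carbon double bond becomes a single bond and a carbon-nitrogen double bond becomes a single bond: this pattern the step shares with the other members of its class, steps that start from one molecule, all from a public data set, all recomputed alike. Of a structure only the changing bonds, and which of them have an atom in common, decide on membership; 9 non-hydrogen atoms is the largest member's size. The one molecule of the reactant is an open chain, and its reacting atoms run N7, C2, C1, C4 along it. The new C2-C4 bond joins the imine carbon to the carbonyl carbon of the ketene. The new C1-N7 bond joins the imine nitrogen to the ketene carbon that carries the methyl group. Each of the two bonds that form links atoms one atom apart in the chain. C1-C4 drops to a single bond, and C2-N7 drops to a single bond. The product is bicyclic: two three-membered rings share the C1-C2 bond, one ring made of C1, C2 and C4, the other of C1, C2 and N7. C1 now bears the methyl group and three ring bonds, C2 its hydrogen and three ring bonds, C4 the carbonyl oxygen O6 and two ring bonds, and N7 its hydrogen and two ring bonds. Electronic energies in the gas phase, barriers from the minimum at the reactant end of the path; both levels on geometries from B3LYP-D3(BJ)/def2-SVP. +0.4 kcal/mol: by so much this step's barrier moves from B3LYP-D3(BJ)/def2-SVP, 80.1 kcal/mol, to ωB97M-V/def2-TZVP, 80.5 kcal/mol. Eight of ten of the 91 steps of its class computed alike show a move between -6.6 kcal/mol and +1.3 kcal/mol, with a median of -2.8 kcal/mol: this step lies inside that span. Here the allowance outweighs the class's median move, -2.8 kcal/mol; for a next step computed alike expect the barrier at ωB97M-V/def2-TZVP within 4.1 kcal/mol of its barrier at B3LYP-D3(BJ)/def2-SVP plus the class's median: it held in eight of ten or more of these steps. Taken as it is, this step's barrier at B3LYP-D3(BJ)/def2-SVP misses the one at ωB97M-V/def2-TZVP by 0.4 kcal/mol; with the median added it reads 77.3 kcal/mol and misses by 3.2 kcal/mol: within the allowance; on this step the median added makes the miss larger, not smaller. This step is itself among the 91 steps counted.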